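The azine `C[c:6]1[n:1][cH:11][cH:8][n:7][n:2]1` carries a methyl group on C6 and a hydrogen on C8; the alkene `C=CC[CH:9]=[CH2:10]` carries an allyl group and a hydrogen on C9 and two hydrogens on C10; the product drawn from them is `C=CC[C@H:9]1[C@@:6]2(C)[N:1]=[CH:11][C@H:8]([N:7]=[N:2]2)[CH2:10]1`. The step drawn here, read from left to right, is a Diels-Alder reaction of an azine with an alkene. The azine is a six-membered ring of three nitrogens and three carbons. In it, C6 stands between N1 and N2, and C8 stands between C11 and N7, opposite C6 across the ring. The alkene is a chain of five carbons with a double bond at each end, and the one that reacts is C9-C10, with C10 as a methylene end. On the product side there are two new bonds: C6-C9 forms, joining the methyl-bearing carbon to the allyl-bearing one, and C8-C10 forms, joining the ring carbon with its hydrogen to the methylene end. C9-C10 drops to a single bond. C6-N1, C6-N2, N7-C8 and C11-C8 each drop to a single bond, while N1-C11 and N2-N7 each rise to a double bond. The product is a bicycle with C6 and C8 as bridgeheads, linked by three bridges of two atoms each: N1 and C11, N2 and N7, C9 and C10. The energies are electronic, in the gas phase; one set of geometries, optimised at B3LYP-D3(BJ)/def2-SVP, serves both levels; each reaction energy is taken between the separate, relaxed molecules of the two sides. From M06-2X/def2-TZVP to ωB97M-V/def2-TZVP this step's reaction energy goes from -16.0 kcal/mol to -18.6 kcal/mol, a shift of -2.6 kcal/mol. Among the 586 steps counted for this class, the same change of level shifts the reaction energy by -3.1 kcal/mol in the median, by -3.7 kcal/mol to -2.6 kcal/mol in eight of ten; this step, one of those counted, lies at the upper end of that span. Given a further step of the class, its reaction energy at M06-2X/def2-TZVP less 3.1 kcal/mol stands for the one at ωB97M-V/def2-TZVP; the margin is 0.6 kcal/mol, as far as that span reaches from the median; the margin is on the shift between the two levels alone, not on how accurate either level is. This step by the rule: -16.0 kcal/mol less 3.1 kcal/mol comes to -19.1 kcal/mol; at ωB97M-V/def2-TZVP the calculation gives -18.6 kcal/mol, 0.5 kcal/mol away, inside the margin.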